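A tert-butyl group hops from nitrogen to oxygen: that, I gather, was what the forecaster thought on seeing `C[C:1](C)(C)[N:2](O)[C:3](N)=[O:6]` next to `C[C:1](C)(C)[O:6]/[C:3](N)=[N:2]/O`. I write the change down for myself. C1-N2 breaks. C1-O6 forms. The double bond drawn at C3-O6 drops to a single bond, and N2-C3 rises to a double bond. C1, N2, C3 and O6 are the reacting atoms.

Now the forecaster's line of thought. The forecaster reasoned that C1 would have to bridge N2 and O6 in a four-centred arrangement. It reasoned that the three methyl groups on C1 should let this carbon flatten toward a cation and carry positive charge. The forecaster pictured the fragment of N2, C3 and O6 as taking up the negative charge, helped by the hydroxyl group on N2 and the amino group on C3, but was probably mistaken about the amino group, a π donor on the fragment's middle carbon. Both partial bonds should therefore be long, the forecaster argued. The forecaster judged a four-centred shift to be costly in itself, and it thought the good migrating group and the good leaving fragment would keep the price within reach. The product should lie above the reactant, the forecaster assumed, since a carbonyl group would be given up. The forecaster concluded that such a step would have a late transition state, with the breaking bond stretched and the forming bond expected to be the shorter of the two.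

I go to the geometry. The reacting atoms form a ring of four atoms at the saddle point. I take the breaking bond and follow it along the path. The optimised structures have C1-N2 measuring 1.50 Å at the reactant end of the path and C1-N2 measuring 2.45 Å at the transition state. On this distance, the forecast of 2.30 Å for C1-N2 came out 0.15 Å too short, which counts as a hit.

Then the forming bond. The saddle point shows C1-O6 measuring 2.29 Å, and at the other side the calculation finds C1-O6 measuring 1.46 Å at the product end of the path. The blind forecast of 2.10 Å for C1-O6 at the transition state came out 0.19 Å too short.

How far has each bond come? I need a convention here: charges are IAO charges and bond orders are Wiberg bond orders in the IAO basis, at B3LYP-D3(BJ)/def2-SVP. I find a C1-N2 bond order of 0.23 at the transition state and a C1-O6 bond order of 0.28. The two bonds inside the fragment stand at an N2-C3 bond order of 1.38 and a C3-O6 bond order of 1.36. As shares of the whole change, C1-N2 stands at 75% of its change in bond order, while C1-O6 stands at 31% of its change in bond order. On average the two forming and breaking bonds stand at 53% of their change in bond order. As to where that places the saddle point, the blind forecast that the transition state would be late does not hold: this is a central transition state.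

One more look at the course of the path: the path runs in one stage, and along the path C1-N2 changes before C1-O6.

Now the energies. The convention comes once: what follows is electronic energy at ωB97M-V/def2-TZVP on geometries from B3LYP-D3(BJ)/def2-SVP in the gas phase wherever nothing else is named, with each barrier counted from the minimum at the reactant end of the path. For the two ends I get a reaction energy of 14.5 kcal/mol in electronic energy between the minima at the two ends of the path at ωB97M-V/def2-TZVP//B3LYP-D3(BJ)/def2-SVP in the gas phase. What does the climb cost? I check the other functionals too. There is a barrier of 66.1 kcal/mol in electronic energy above the minimum at the reactant end of the path at B3LYP-D3(BJ)/def2-SVP in the gas phase. There is a barrier of 71.4 kcal/mol in electronic energy above the minimum at the reactant end of the path at M06-2X/def2-TZVP//B3LYP-D3(BJ)/def2-SVP in the gas phase. The value I commit to is a barrier of 68.2 kcal/mol in electronic energy above the minimum at the reactant end of the path at ωB97M-V/def2-TZVP//B3LYP-D3(BJ)/def2-SVP in the gas phase. Against that number, the blind forecast of 38.0 kcal/mol for the barrier in electronic energy above the minimum at the reactant end of the path at ωB97M-V/def2-TZVP//B3LYP-D3(BJ)/def2-SVP in the gas phase came out 30.2 kcal/mol too low.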